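In `[H]/N=[C:8](/CO)[CH2:3]/[C-:4]=[O+:2]\[H]>>[H]/N=[C:8](/CO)[C:4]([OH:2])=[CH2:3]`, C4-C8 forms and C8-C3 breaks: what barrier does this step carry in two kinds of calculation, and what does that say for a next step of its class? Sorted by what happens to the bonds, this step stands with steps that start from one molecule, from a public data set, recomputed alike, in which likewise a carbon-carbon bond forms, a carbon-carbon bond breaks, a carbon-carbon single bond becomes a double bond and a carbon-oxygen double bond becomes a single bond. In the steps of one class the same bonds change and the same ones share an atom; the members have at most 10 non-hydrogen atoms.

The reactant is one open-chain molecule with a pair of formal charges: C4 carries the negative charge, and O2, joined to it by a double bond, carries the positive charge and a hydrogen. C4 bears no hydrogen, and its other neighbour is C3, a methylene carbon. C3 links C4 to C8, the carbon of an imine, which bears a hydroxymethyl group and a double bond to a nitrogen with one hydrogen. C8 takes its nitrogen and its hydroxymethyl group with it from C3 to C4. At the saddle point three of the four labelled atoms form a ring and the fourth lies outside it. The product is an enol without formal charges: C4-O2 drops to a single bond, which makes O2 a hydroxyl oxygen, C4-C3 rises to a double bond, which makes C3 a terminal methylene, and C4 now bears C8.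

Both barriers are electronic energies in the gas phase, counted from the minimum at the reactant end of the path, on geometries from B3LYP-D3(BJ)/def2-SVP. +2.5 kcal/mol: by so much this step's barrier moves from M06-2X/def2-TZVP, 17.1 kcal/mol, to ωB97M-V/def2-TZVP, 19.6 kcal/mol. That move has a median of +1.8 kcal/mol in its class (62 steps computed alike) and runs from +1.2 kcal/mol to +3.1 kcal/mol in eight of ten: this step lies inside that span. For a next step of this class computed alike, add the class's median to its barrier at M06-2X/def2-TZVP and allow 1.3 kcal/mol either way for the barrier at ωB97M-V/def2-TZVP: of the steps counted, eight of ten or more bear that out. This step's own barriers, 17.1 kcal/mol at M06-2X/def2-TZVP and 19.6 kcal/mol at ωB97M-V/def2-TZVP, differ by 2.5 kcal/mol; with the median added the sum reads 18.9 kcal/mol and misses by 0.7 kcal/mol: within the allowance. This step belongs to the 62 steps counted.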